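Two new bonds have to be made in `COC(=O)[N:1]=[N+:6]=[N-:4].CCC/[CH:7]=[CH:8]/C>>CCC[C@@H:7]1[N:1](C(=O)OC)[N:6]=[N:4][C@H:8]1C`: N1-C7 and N4-C8. No link between two atoms is lost in the drawing. C7-C8 drops to a single bond, a double bond on the left of the arrow and a ring bond on the right. N1-N6 drops to a single bond as well. N6-N4 is drawn double on both sides. The step drawn here, read from left to right, is a 1,3-dipolar cycloaddition of an azide to an alkene.

Look at the two molecules on the left. The ester group stands on N1, the nitrogen at one end of the azide chain N1, N6, N4. In the drawing N6 carries a formal plus charge and N4, at the other end, a formal minus charge. The alkene carries a propyl chain on C7 and a methyl group on C8, and each of these two carbons bears one hydrogen.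

The product has a five-membered ring. Going round it, N1 is bonded to N6, N6 to N4, N4 to C8, C8 to C7 and C7 back to N1. The ester group stays on N1, the propyl chain on C7 and the methyl group on C8. Every atom of the product is drawn without a formal charge.

The level is B3LYP-D3(BJ)/def2-SVP in the gas phase, the energies are given in electronic energy and a barrier is counted from the complex of the two partners, unless something else is named. Charges are IAO charges and bond orders are Wiberg bond orders in the IAO basis. How far apart do N1 and C7 stand, and N4 and C8, at the opening point of the path, and what is the energy there? At 2% of the stretch of the path in which the bonds change, the electronic energy at B3LYP-D3(BJ)/def2-SVP in the gas phase is 11.3 kcal/mol above the complex of the two partners, with N1-C7 at 2.51 Å (bond order 0.05), N4-C8 at 2.67 Å (0.05).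

The atoms to keep in view are N1, N4, C7 and C8. Where does the transition state lie along the stretch? 42% of the stretch of the path in which the bonds change lies before the transition state. The path runs in one stage.

How high is that transition state? The calculation gives an 18.2 kcal/mol barrier at B3LYP-D3(BJ)/def2-SVP in the gas phase, in electronic energy, above the complex of the two partners. Beside it stands a 23.3 kcal/mol barrier at ωB97M-V/def2-TZVP//B3LYP-D3(BJ)/def2-SVP in the gas phase, in electronic energy, above the complex of the two partners.

How far along is the transition state, going by its bonds? Early or late is judged here by the bond orders: on average the two forming bonds have come 32% of their way at the transition state (early under 40%, late over 60%), which makes it early; the place on the way, in per cent of the stretch, is a second measure.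

Now N1-C7 and N4-C8 once more, on the other side of the transition state: how long are they there, and what bond orders do they carry? At 51% of the stretch of the path in which the bonds change, the electronic energy at B3LYP-D3(BJ)/def2-SVP in the gas phase is 17.5 kcal/mol above the complex of the two partners, with N1-C7 at 2.13 Å (bond order 0.36), N4-C8 at 2.04 Å (0.46). From the point at 51% of that stretch the energy has 44.0 kcal/mol yet to fall to the minimum at the product end of the path. The calculation finds a reaction energy of -26.5 kcal/mol at B3LYP-D3(BJ)/def2-SVP in the gas phase, in electronic energy, between the minima at the two ends of the path.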